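Study notes on a ring swap. The forecaster saw the two structures, the bonds that change, the level, the medium and the question; it saw no number of the calculation: no energy, no length, no charge. The reaction as drawn: `[N:2]1=[C:3]([CH:8]=[CH2:1])[CH2:6]1>>[N:2]([C:3]1=[CH:8][CH2:1]1)=[CH2:6]`.

Each side holds a three-membered ring. In the reactant that ring is made of N2, C3 and C6, with a double bond between N2 and C3 and a saturated C6. C3 also carries the vinyl group, with C8 double-bonded to C1. In the product the ring is made of C3, C8 and C1, with a double bond between C3 and C8. N2 now hangs on C3 by a single bond and carries C6 as a methylene end through a double bond. Comparing the two drawings: C3-C6 breaks and C1-C3 forms. C1-C8 drops to a single bond, C3-C8 rises to a double bond, C3-N2 drops to a single bond and C6-N2 rises to a double bond. C6 stops being a ring atom and ends as the methylene on nitrogen.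

The forecaster reasoned that loosening C3-C6 should give C3 carbene-like character conjugated with the vinyl group, and that this character should let C3 close onto C1. It argued that ring closure could begin only once that character was there, so the two bond changes should be coupled. The forecaster judged cleavage of a carbon-carbon bond inside the ring to be costly even with help from the nitrogen lone pair and the vinyl group. It expected the two sides of the reaction to lie close in energy, with one small ring traded for another and a conjugated imine gained. That should make the transition state central. The forecaster pictured C3-C6 and C1-C3 both stretched there, with neither partner arrived and neither gone.

Now to the calculation. Convention for the energies below: barriers are counted from the minimum at the reactant end of the path; unless something else is named they are given in electronic energy, in the gas phase, at ωB97M-V/def2-TZVP//B3LYP-D3(BJ)/def2-SVP. For the step as drawn, the calculation gives a barrier of 78.1 kcal/mol in electronic energy above the minimum at the reactant end of the path at ωB97M-V/def2-TZVP//B3LYP-D3(BJ)/def2-SVP in the gas phase. The blind forecast of 42.0 kcal/mol for the barrier in electronic energy above the minimum at the reactant end of the path at ωB97M-V/def2-TZVP//B3LYP-D3(BJ)/def2-SVP in the gas phase was 36.1 kcal/mol too low. The step also carries a 19.7 kcal/mol reaction energy in electronic energy between the minima at the two ends of the path at ωB97M-V/def2-TZVP//B3LYP-D3(BJ)/def2-SVP in the gas phase. At this level the step is more uphill than the forecaster expected when it put the two sides close in energy.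

On to the geometry, where the calculation locates a saddle point with a single imaginary frequency of 678i cm-1. The bond being made ends as C1-C3 at 1.51 Å at the product end of the path, and the optimised geometry has C1-C3 at 1.59 Å at the transition state. The forecast of 2.20 Å for C1-C3 was 0.61 Å too long. The ring bond comes with C3-C6 at 1.45 Å at the reactant end of the path and C3-C6 at 1.64 Å at the transition state. The forecast of 2.10 Å for C3-C6 was 0.46 Å too long. Next, the motion in that mode: of the stretching of the two forming and breaking bonds in the imaginary mode, C1-C3 makes up 31%, and of the stretching of the two forming and breaking bonds in the imaginary mode, C3-C6 makes up 69%.

The charges are IAO charges and the bond orders are of Wiberg's kind, in the IAO basis, at B3LYP-D3(BJ)/def2-SVP. The two bonds in question come with a bond order of 0.76 for C1-C3 at the transition state and a bond order of 0.63 for C3-C6. Along the carbon chain sit a bond order of 1.15 for C1-C8 and a bond order of 1.34 for C3-C8. Around nitrogen sit a bond order of 1.16 for C3-N2 and a bond order of 1.29 for C6-N2.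

Charges next, atom by atom. The methylene carbon has -0.20 e on C6 at the reactant end of the path, then -0.06 e on C6 at the transition state. The terminal vinyl carbon has -0.24 e on C1 at the reactant end of the path, then -0.22 e on C1 at the transition state. The carbon that swaps partners has 0.15 e on C3 at the reactant end of the path, then 0.13 e on C3 at the transition state.

Last item, the progress of the two bonds. C1-C3 stands at 81% of its change in bond order, and C3-C6 stands at 36% of its change in bond order. At the transition state, C1-C3 is further along than C3-C6. The two forming and breaking bonds have made 58% of their change in bond order on average at the transition state. The blind forecast that the transition state would be central holds: the saddle point is central.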